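`C[S@@:8]([CH2:9][C:1](Cl)=[CH2:2])=[N:3]C(=O)c1cccc(F)c1`

Let us begin with what sits where on the board. Sulfur S8 carries a methyl group, the methylene carbon C9 and the nitrogen N3. N3 carries a carbonyl group that leads to a benzene ring with one fluorine on it. C9 is joined to C1, and C1 bears a chlorine and a double bond to the terminal methylene carbon C2. Here is the step as drawn: `C[S@@:8]([CH2:9][C:1](Cl)=[CH2:2])=[N:3]C(=O)c1cccc(F)c1>>C[S:8][N:3](C(=O)c1cccc(F)c1)[CH2:2][C:1](Cl)=[CH2:9]`. On the right, N3 carries S8, the carbonyl group and C2, and S8 keeps its methyl group.

The step drawn here, read from left to right, is a [2,3] rearrangement of an allyl sulfilimine to an N-allyl sulfenamide.

Reading the two drawings against each other, C2-N3 forms and C9-S8 breaks, while C1-C9 rises to a double bond and C2-C1 and N3-S8 each drop to a single bond.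

What would one expect from these structures alone? The forecaster reasoned that everything would pass through one cyclic arrangement of S8, N3, C2, C1 and C9, so the path should run in one stage. It reasoned that a formally zwitterionic sulfur-nitrogen unit going over to a neutral sulfenamide should be a large driving force, so the transition state should be early. The forecaster judged C9-S8 to be a weak and polarized bond to a positive sulfur, so its stretching should run ahead of the closing of C2-N3. The forecaster thought that the acyl group on N3 would temper the nucleophilicity of that nitrogen and so raise the barrier somewhat.

Now let us walk the path from the reactant end. Here the level is B3LYP-D3(BJ)/def2-SVP in the gas phase, energies are told in electronic energy and a barrier is measured from the minimum at the reactant end of the path, save where something else is named. Bond orders are Wiberg bond orders in the IAO basis and charges are IAO charges.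

We keep our eyes on N3 and C2, and on S8 and C9. 25% into the stretch of the path in which the bonds change, the electronic energy at B3LYP-D3(BJ)/def2-SVP in the gas phase stands at 8.3 kcal/mol above the minimum at the reactant end of the path; C2-N3 is 2.52 Å long (bond order 0.13), C9-S8 is 2.19 Å long (0.59).

Where does the transition state lie? The transition state is reached at 45% of the stretch of the path in which the bonds change. The blind forecast that the transition state would be early holds: judged by how far the bond changes have come, the transition state is early.

How high is that saddle point? The calculation gives a barrier that comes to 21.4 kcal/mol above the minimum at the reactant end of the path, in electronic energy at ωB97M-V/def2-TZVP//B3LYP-D3(BJ)/def2-SVP in the gas phase. Beside it stands a barrier that comes to 10.6 kcal/mol above the minimum at the reactant end of the path, in electronic energy at B3LYP-D3(BJ)/def2-SVP in the gas phase. The blind forecast of 20.0 kcal/mol for the barrier in electronic energy above the minimum at the reactant end of the path at B3LYP-D3(BJ)/def2-SVP in the gas phase proved 9.4 kcal/mol too high.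

Do C9-S8 and C2-N3 change together or one after the other? The blind forecast that C9-S8 would change before C2-N3 along the path holds: along the path C9-S8 changes before C2-N3. C9-S8 reaches half of its change at 43% of the stretch of the path in which the bonds change, and C2-N3 reaches half of its change at 62% of that stretch. As to the shape of the path, the blind forecast that the path would run in one stage holds: along the path the bonds change in one stage.

Let us look once more at the distances between N3 and C2 and between S8 and C9. 49% into the stretch of the path in which the bonds change, the electronic energy at B3LYP-D3(BJ)/def2-SVP in the gas phase stands at 10.5 kcal/mol above the minimum at the reactant end of the path; C2-N3 is 2.23 Å long (bond order 0.32), C9-S8 is 2.47 Å long (0.36).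

The point at 49% of that stretch is not the path's end: its energy stands 36.0 kcal/mol above the minimum at the product end of the path. For the whole step we have a reaction energy that comes to -25.5 kcal/mol between the minima at the two ends of the path, in electronic energy at B3LYP-D3(BJ)/def2-SVP in the gas phase. The def2-SVP basis is too small for the bonds of oxidised sulfur. With the geometries unchanged, a better level, ωB97M-V/def2-TZVP, gives this step a reaction energy of -19.6 kcal/mol.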